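Start with what the drawing shows. In `O=[N+]([O-])[c:8]1nc[cH:2][n:9][n:4]1` a nitro group sits on C8, which is bonded to N4, while C2 carries a hydrogen and is bonded to N9; N4 and N9 are neighbours in the six-membered ring. In `O=[N+]([O-])c1cccc([C:1]#[CH:5])c1` C1 carries the benzene ring with its own nitro group, C5 carries a hydrogen, and the two carbons share a triple bond. The whole step as drawn is `O=[N+]([O-])[c:8]1nc[cH:2][n:9][n:4]1.O=[N+]([O-])c1cccc([C:1]#[CH:5])c1>>O=[N+]([O-])c1cccc(-[c:1]2[c:8]([N+](=O)[O-])nc[cH:2][cH:5]2)c1.[N:9]#[N:4]`. C8-C1 and C2-C5 form, and C8-N4 and N9-C2 break. N4 and N9 leave as dinitrogen, and a six-membered ring with one nitrogen remains, with the nitro group still on C8 and the benzene ring still on C1.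

What has to be known before anyone quotes a barrier for this? How high does the saddle point stand? Does that height stay one number when the kind of energy changes, and when the level changes?

As drawn, from left to right, this step is a Diels-Alder reaction of a triazine or pyridazine with an alkyne in which dinitrogen leaves in the same kinetic step.

From the saddle point the path followed at this level leads down to the aromatic ring and dinitrogen and passes the bicyclic adduct's geometry without stopping at a minimum.

A height means nothing until its convention is fixed. Here the level is ωB97M-V/def2-TZVP//B3LYP-D3(BJ)/def2-SVP in the gas phase, energies are told in electronic energy and a barrier is measured from the separated molecules, save where something else is named. On that footing the calculation finds a barrier of 20.8 kcal/mol above the separated molecules, in electronic energy at ωB97M-V/def2-TZVP//B3LYP-D3(BJ)/def2-SVP in the gas phase.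

Is that the number to trust once the nuclei are allowed their vibrations? The zero-point term brings a barrier of 21.3 kcal/mol above the separated molecules, in electronic energy with zero-point energy at ωB97M-V/def2-TZVP//B3LYP-D3(BJ)/def2-SVP in the gas phase. Enthalpy comes next, with a barrier of 20.9 kcal/mol above the separated molecules, in enthalpy at ωB97M-V/def2-TZVP//B3LYP-D3(BJ)/def2-SVP in the gas phase.

And free energy? The harmonic treatment brings a barrier of 34.7 kcal/mol above the separated molecules, in free energy (harmonic, 1 atm) at ωB97M-V/def2-TZVP//B3LYP-D3(BJ)/def2-SVP in the gas phase. Does the handling of the low modes matter? The treatment named for it brings a barrier of 35.9 kcal/mol above the separated molecules, in free energy (low modes after Grimme, 1 atm) at ωB97M-V/def2-TZVP//B3LYP-D3(BJ)/def2-SVP in the gas phase.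

One choice remains open here. The standard state of a free energy for dissolved species is the fixed reference concentration at which each species is taken to stand. With that reference changed, the harmonic treatment carries a barrier of 32.8 kcal/mol above the separated molecules, in free energy (harmonic, 1 M) at ωB97M-V/def2-TZVP//B3LYP-D3(BJ)/def2-SVP in the gas phase. The low-mode treatment carries a barrier of 34.0 kcal/mol above the separated molecules, in free energy (low modes after Grimme, 1 M) at ωB97M-V/def2-TZVP//B3LYP-D3(BJ)/def2-SVP in the gas phase.

Now hold the geometries still and ask what the electronic method alone does. One set of structures, the saddle point and the minima on both sides as optimised at B3LYP-D3(BJ)/def2-SVP, gives a barrier in electronic energy above the separated molecules in the gas phase of 13.5 kcal/mol at B3LYP-D3(BJ)/def2-SVP, 16.3 kcal/mol at M06-2X/6-31G(d), 22.9 kcal/mol at ωB97X-D/def2-TZVP and 20.8 kcal/mol at ωB97M-V/def2-TZVP. How far does each of the other levels stand from the one that made the geometries? Set against B3LYP-D3(BJ)/def2-SVP, M06-2X/6-31G(d)//B3LYP-D3(BJ)/def2-SVP raises the barrier, counted from the separated molecules, by 2.8 kcal/mol; both barriers are in electronic energy in the gas phase. Set against B3LYP-D3(BJ)/def2-SVP, ωB97X-D/def2-TZVP//B3LYP-D3(BJ)/def2-SVP raises the barrier, counted from the separated molecules, by 9.4 kcal/mol; both barriers are in electronic energy in the gas phase.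

Where does the step lead? The step shows a reaction energy that comes to -96.2 kcal/mol between the minima at the two ends of the path, in electronic energy at B3LYP-D3(BJ)/def2-SVP in the gas phase. The step has a reaction energy that comes to -99.9 kcal/mol between the minima at the two ends of the path, in electronic energy at ωB97M-V/def2-TZVP//B3LYP-D3(BJ)/def2-SVP in the gas phase.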